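`O=C(C(F)(F)F)[C:1]#[N+:7][S-:3].N#CC[N:2]=[CH2:6]`

Bonds to make: C1-C6 and S3-N2, in `O=C(C(F)(F)F)[C:1]#[N+:7][S-:3].N#CC[N:2]=[CH2:6]>>N#CC[N:2]1[S:3][N:7]=[C:1](C(=O)C(F)(F)F)[CH2:6]1`. As drawn, from left to right, this step is a 1,3-dipolar cycloaddition of a nitrile sulfide to an imine. This way round is one of two ways in which these two partners could add; calculation alone does not settle which way such partners take in an experiment. No pair of atoms comes apart in the drawing. C6-N2 drops to a single bond. C1-N7 is drawn triple on the left and double on the right. The left side has two separate molecules. The nitrile sulfide is a chain of three heavy atoms, C1, N7 and S3, with the formal plus on N7 and the formal minus on the terminal S3. Its other end, C1, carries a trifluoroacetyl group: a ketone carbonyl with a trifluoromethyl group on its far side. The imine has a bare methylene end at C6, and its nitrogen, N2, carries a cyanomethyl group. Each end of the three-atom chain attaches to one end of the imine's double bond. The right side has one neutral molecule with a five-membered ring and no formal charges. S3 now sits between N7 and N2, and C6, still a methylene, links C1 to N2. The class is one in which two molecules become one; energies, geometries and harmonic frequencies alike come from B3LYP-D3(BJ)/def2-SVP, gas phase; both reaction energies are differences between the separate, relaxed molecules of the two sides, product side less reactant side; each species counts as an ideal gas at 1 atm, 298.15 K. This step has an electronic reaction energy of -35.0 kcal/mol; in free energy it stands at -17.2 kcal/mol: a correction of +17.8 kcal/mol. Two molecules end as one, so free motion has turned into vibration: the entropy term alone comes to +15.5 kcal/mol; the rest of the correction, +2.3 kcal/mol, is zero-point energy and thermal enthalpy. Whatever the class, over 22,021 computed steps in which two molecules become one, the largest with 28 non-hydrogen atoms, the corrections have their median at +18.1 kcal/mol; +16.1 kcal/mol to +19.7 kcal/mol holds four in five; without a class to go by, the estimate is the electronic reaction energy plus 18.1 kcal/mol, give or take 2.0 kcal/mol. That margin comes from the classes counted, most of them cycloadditions, and does not hold for every class: many steps that join two molecules add only about 15 kcal/mol. +17.5 kcal/mol is the median correction of 69 counted steps of this one class; four in five of them lie from +15.9 kcal/mol to +18.8 kcal/mol; the step told here stands inside that range. On a further step of the class the estimate of the reaction energy in free energy is its electronic reaction energy plus 17.5 kcal/mol, give or take 1.6 kcal/mol, that range's farthest reach from its median; both margins are on the correction between the two kinds of energy, neither on the level's own error. Here the rule by the count of molecules yields -16.9 kcal/mol and the calculation -17.2 kcal/mol: a gap of 0.3 kcal/mol, inside that rule's margin of 2.0 kcal/mol. The class's rule yields -35.0 kcal/mol plus 17.5 kcal/mol, that is -17.5 kcal/mol, and leaves 0.3 kcal/mol to the computed -17.2 kcal/mol: inside the class's margin of 1.6 kcal/mol; on this step neither rule is the closer. On the same geometries the more reliable ωB97M-V/def2-TZVP gives this step an electronic reaction energy of -45.9 kcal/mol.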